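The forecaster saw the structures, the bonds that change, the level, the medium and what was asked. It saw no number of the calculation: no energy, no length, no bond order. The step is drawn as `COC[N:7]=[N+:1]=[N-:9].CN(C)/[CH:2]=[CH:8]/C#N>>COC[N:7]1[N:1]=[N:9][C@@H:2](N(C)C)[C@@H:8]1C#N`. As drawn, from left to right, this step is a 1,3-dipolar cycloaddition of an azide to an alkene. In the drawing, partner A is `COC[N:7]=[N+:1]=[N-:9]`, which bears N1, N7 and N9, and partner B is `CN(C)/[CH:2]=[CH:8]/C#N`, which bears C2 and C8.

The structures can be read directly. N7 carries the methoxymethyl group, N1 is the central nitrogen of the azide, and N9 is its unsubstituted end. C2 and C8 are the two carbons of the double bond, with the dimethylamino group on C2 and the cyano group on C8. Two bonds form, N7-C8 and N9-C2. C8-C2 drops to a single bond, and so does N7-N1. The product is a five-membered ring, and each of its two carbons keeps one hydrogen.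

From the structures the forecaster judged that C8 would act as the nucleophilic carbon and C2 as the electrophilic one. It mistook N9 for the nucleophilic end of the azide and N7 for the electrophilic end, whereas in an azide the substituted nitrogen is the nucleophilic end and the terminal nitrogen the electrophilic one. It expected N7-C8 to be the more advanced bond, since the main charge transfer would run from C8 into the azide. The forecaster expected N9-C2 to be the longer of the two, because developing dipolar character would delay closure at C2. For the barrier, the forecaster argued that the donor-acceptor match would narrow the frontier gap. It reasoned that bending the azide and losing conjugation in the alkene would still cost energy. The forecaster concluded that partly formed bonds and partial pyramidalization of the alkene carbons would place the transition state early.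

The optimised structure of the transition state comes next. The saddle point has N7-C8 measuring 2.02 Å at the transition state. The forecast of 2.02 Å for N7-C8 proved exactly right, which counts as a hit. The other new bond stands at N9-C2 measuring 2.11 Å. The forecast of 2.50 Å for N9-C2 proved 0.39 Å too long. For comparison, the ring closes with N7-C8 measuring 1.46 Å at the product end of the path and N9-C2 measuring 1.50 Å.

For the energies that come now, the setting, unless another is named: electronic energy, B3LYP-D3(BJ)/def2-TZVP//B3LYP-D3(BJ)/def2-SVP, the gas phase, with a barrier measured from the separated molecules. Ahead of any contact between the molecules, each partner offers its frontier orbitals. Partner A has the HOMO of partner A at -7.4 eV at B3LYP-D3(BJ)/def2-SVP and the LUMO of partner A at -0.9 eV at B3LYP-D3(BJ)/def2-SVP. Partner B has the HOMO of partner B at -5.9 eV at B3LYP-D3(BJ)/def2-SVP and the LUMO of partner B at -0.4 eV at B3LYP-D3(BJ)/def2-SVP. Across the two pairings, the gap from the HOMO of partner A to the LUMO of partner B at B3LYP-D3(BJ)/def2-SVP, 6.9 eV, is larger than the gap from the HOMO of partner B to the LUMO of partner A at B3LYP-D3(BJ)/def2-SVP, 5.0 eV.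

The next question is what the partners pay to take up the geometry of the saddle point. Partner A requires 30.0 kcal/mol of electronic energy to distort partner A into its transition-state shape at B3LYP-D3(BJ)/def2-SVP in the gas phase. Partner B requires 13.0 kcal/mol of electronic energy to distort partner B into its transition-state shape at B3LYP-D3(BJ)/def2-SVP in the gas phase. Against that cost stands the contact between them, for which the calculation has an electronic interaction energy of -21.0 kcal/mol between the two distorted partners at the transition state at B3LYP-D3(BJ)/def2-SVP in the gas phase.

Two values stand for the climb itself. The calculation first gives a barrier of 22.1 kcal/mol at B3LYP-D3(BJ)/def2-SVP in the gas phase, in electronic energy, above the separated molecules. The second value is a barrier of 26.1 kcal/mol at B3LYP-D3(BJ)/def2-TZVP//B3LYP-D3(BJ)/def2-SVP in the gas phase, in electronic energy, above the separated molecules. The blind forecast of 17.0 kcal/mol for the barrier in electronic energy above the separated molecules at B3LYP-D3(BJ)/def2-TZVP//B3LYP-D3(BJ)/def2-SVP in the gas phase proved 9.1 kcal/mol too low. Over the whole step, the computed result is a -8.5 kcal/mol reaction energy at B3LYP-D3(BJ)/def2-TZVP//B3LYP-D3(BJ)/def2-SVP in the gas phase, in electronic energy, between the separate, relaxed molecules of the two sides.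

What remains is the look of the saddle point, and the bond orders are of Wiberg's kind, in the IAO basis and the charges are IAO charges, at B3LYP-D3(BJ)/def2-SVP. The two new bonds stand at N7-C8 with a bond order of 0.40 at the transition state and N9-C2 with a bond order of 0.39. The bonds already present in the partners show N7-N1 with a bond order of 1.37, C8-C2 with a bond order of 1.29 and N1-N9 with a bond order of 2.04. Between the molecules, partner A has taken up 0.10 e of charge at the transition state, and partner B has given up 0.10 e of charge at the transition state. Along the computed route, the path has a single stage. On the scale of bond order, N7-C8 has covered 42% of the way to its product bond order at the transition state, and N9-C2 has covered 41% of the way to its product bond order. For the pair, the two forming bonds have made 41% of their change in bond order on average. At the transition state, N7-C8 and N9-C2 are about equally far along. On the position of the saddle point along the path, the blind forecast that the transition state would be early does not hold: the transition state is central. For steps of this kind the more reliable ωB97M-V/def2-TZVP puts the reaction energy about 10 kcal/mol lower than B3LYP-D3(BJ)/def2-TZVP does, which would make it about -18 kcal/mol for this step. ωB97M-V/def2-TZVP also gives this step a barrier of 27.3 kcal/mol.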